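The methyl member, as drawn: `C/[N:2]=[N+:7](\C)[N-:1]C(=O)CC#N.C[C:4]#[CH:6]>>C[N:2]1[N:7](C)[N:1](C(=O)CC#N)[C:4](C)=[CH:6]1`

The chloro member, as drawn: `C/[N:2]=[N+:7](\C)[N-:1]C(=O)CC#N.Cl[C:4]#[CH:6]>>C[N:2]1[N:7](C)[N:1](C(=O)CC#N)[C:4](Cl)=[CH:6]1`

One class holds both reactions shown: taken from left to right as drawn, either one is a 1,3-dipolar cycloaddition of an azimine to an alkyne.

Same in both: the left-hand side holds the same azimine, `C/[N:2]=[N+:7](\C)[N-:1]C(=O)CC#N`, a chain N2, N7, N1 with a methyl group on N2, a methyl group on N7 and the cyanoacetyl group on N1, a positive formal charge on N7 and a negative one on N1. Beside it stands a terminal alkyne, C4 triply bonded to C6, with a hydrogen on C6: `C[C:4]#[CH:6]` in the methyl member, `Cl[C:4]#[CH:6]` in the chloro member. The right-hand side of each is one molecule with a five-membered ring of N2, N7, N1, C4 and C6: `C[N:2]1[N:7](C)[N:1](C(=O)CC#N)[C:4](C)=[CH:6]1` for the methyl member, `C[N:2]1[N:7](C)[N:1](C(=O)CC#N)[C:4](Cl)=[CH:6]1` for the chloro member. The same changes appear in both. N2-C6 and N1-C4 are new bonds. N2-N7 drops to a single bond, C6-C4 is a double bond on the right-hand side where the left-hand side has a triple bond, and the two formal charges are gone. No bond breaks. The one changed group is the substituent on C4: a methyl group in the methyl member, a chlorine atom in the chloro member. On both sides it sits directly on C4, an atom whose bonds change; on the right-hand side that atom is the ring carbon bonded to N1 and doubly bonded to C6.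

The four numbers rest on the structures optimised at B3LYP-D3(BJ)/def2-SVP; a difference of 1.0 kcal/mol or less is too close to call; above that, the lower reaction energy is the more negative or less positive one; gas phase and electronic energy are common to the four reaction energies; a reaction energy is, for both members, the difference between the separate, relaxed molecules of the two sides, left-hand side subtracted from right-hand side.

For the reaction energy at M06-2X/def2-TZVP the calculation returns -58.2 kcal/mol for the methyl member and -59.5 kcal/mol for the chloro member, so that the chloro member lies 1.3 kcal/mol lower.

The methyl member's reaction energy at ωB97M-V/def2-TZVP amounts to -60.6 kcal/mol, the chloro member's to -62.6 kcal/mol; the two differ by 2.0 kcal/mol, with the chloro member the lower.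

The difference, the chloro member's reaction energy less the methyl member's, is itself a reaction energy: that of a formal exchange, the chloro member's reaction run forwards and the methyl member's run backwards.

From M06-2X/def2-TZVP to ωB97M-V/def2-TZVP, -2.4 kcal/mol is the shift of the methyl member's reaction energy and -3.1 kcal/mol that of the chloro member's; the difference was -1.3 kcal/mol and becomes -2.0 kcal/mol: a change of 0.7 kcal/mol.

In this class, where 590 pairs of 390 reactions are counted, signs aside, the median is 2.8 kcal/mol for a reaction energy's shift and 0.3 kcal/mol for a difference's change, and 0.7 kcal/mol bounds the change in eight pairs out of ten; ranking is possible at M06-2X/def2-TZVP for 488 pairs: at ωB97M-V/def2-TZVP the ranking comes out the same in 459, opposite in none, too close to call in 29; the pairs counted for the class include this pair.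

Looking ahead to the next pair of this class, take the difference at ωB97M-V/def2-TZVP to be its value at M06-2X/def2-TZVP: within 0.7 kcal/mol of that value eight times out of ten; in 459 of the 488 ranked pairs the lower member stays the same; one reaction energy alone shifts by 2.8 kcal/mol in the median, at least double the 0.3 kcal/mol of a difference; the 0.7 kcal/mol reflects how the differences scatter, not how accurate either level is.

This pair's own difference changes by 0.7 kcal/mol between the two settings, within the rule's 0.7 kcal/mol; at M06-2X/def2-TZVP as at ωB97M-V/def2-TZVP, the lower reaction energy belongs to the chloro member.

How often such an estimate holds was counted on some computed cases of the class; for further cases it may hold less often.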